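The step leaves every bond in place: each atom keeps its partners, and each amide keeps its carbonyl oxygen and the hydrogen on its nitrogen. The first case is `OCc1cc2CCCCCc2c[c:3]1[NH:4][C:6](=[O:5])[c:2]1ccc(cc1)C(C)(C)C`, molecule A, and the second is `c1ccc[c:9](c1)[C:8](=[O:11])[NH:12][c:10]1c[nH]nc1C(=O)N[C@H]1CC[C@@H](CC1)OC`, molecule B. Each shows a turn about the bond from carbon to nitrogen in an N-aryl amide. In the two drawings the axis joins a carbonyl carbon, C6 or C8, to a nitrogen, N4 or N12, that carries one hydrogen and one aromatic ring. The carbonyl carbon carries an aromatic ring of its own, and on the nitrogen side a ring carbon beside the point of attachment holds a substituent. The source of energies and coordinates is OrbMol v2 (a neural network potential). The surroundings of the axis differ between the two drawings. In molecule A the nitrogen sits on a benzene ring fused to a saturated carbon ring, a hydroxymethyl group occupies the ring carbon beside C3, and the carbonyl carbon bears a benzene ring with a tert-butyl group opposite C2. In molecule B the nitrogen sits on a pyrazole ring at C10, the adjacent ring carbon holds a carboxamide whose nitrogen carries a methoxycyclohexyl group, and the carbonyl carbon bears an unsubstituted phenyl ring.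

The side of O5 of molecule A is held by C3 at the start and by H4 at the end. At the start C6-N4 of molecule A is 1.37 Å, at the transition state 1.44 Å, at the end 1.37 Å. The group joined through C2-C6 of molecule A turns as well, and N4-C3 of molecule A turns as well on the way. The scale is gas-phase electronic energy, from the starting minimum. The rotation about C6-N4 requires a barrier of 13.9 kcal/mol for molecule A. One starting conformer of each molecule was followed. Counted from the start, the final form of molecule A is 2.8 kcal/mol higher. OrbMol v2 approximates ωB97M-V with def2-TZVPD.

The side of O11 of molecule B is held by C10 at the start and by H12 at the end. C8-N12 of molecule B is 1.36 Å at the start, 1.44 Å in the transition structure and 1.37 Å at the end. C10-N12 of molecule B turns as well on the way, and C8-C9 of molecule B turns as well on the way. The path about the amide axis passes through a saddle point 19.1 kcal/mol above the start for molecule B. Counted from the start, the final form of molecule B is 8.0 kcal/mol higher. One saddle point was found for each molecule, and others may exist. Each saddle point here is counted from the starting minimum of its own molecule. Molecule B has the higher barrier, 5.2 kcal/mol above that of molecule A. The ring on nitrogen, the group on the carbonyl carbon and the substituent beside the point of attachment all change from one drawing to the other. These are different molecules, so a gap in barrier need not come from the axis alone.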